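Take the step `[RhH:3]<-1(<-[C-]#[O+])(<-[C-:4]#[O+])(<-[P](C(C)C)(C(C)C)C(C)C)<-[CH:1](=[CH2:5]1)c1[nH]c(c2c(n(-c3c(Cl)cc(Cl)cc3Cl)nc2CC)n1)=O>>[Rh:3](<-[C-:4]#[O+])([C@H:1](c1[nH]c(=O)c2c(nn(-c3c(cc(cc3Cl)Cl)Cl)c2n1)CC)[CH3:5])(<-[P](C(C)C)(C(C)C)C(C)C)<-[C-]#[O+]`. In the drawing C5-H3 forms while Rh3-H3 and Rh3-C5 break. The step is a hydride shift from rhodium to the end carbon of a bound alkene. An arrow in the drawing marks a ligand atom that lends electrons to the metal, and arrows from neighbouring carbons stand for one side-on hold. Both energies and geometries were produced by OrbMol v2 (a neural network potential). The ligands on Rh3 at the start include triisopropylphosphine and two carbon monoxide ligands. H3 sits on Rh3, and C1 and C5 form a vinyl group attached through C1 to a pyrimidinone ring. That ring is fused to a pyrazole ring carrying an ethyl group and a trichlorophenyl group. The alkene starts turned across the bond from Rh3 to H3 and must line up on the way. Forms with the ligands rearranged were not computed.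

The forecast was made blind: the forecaster saw the structures, the kind of step and a remark on the starting form, and no number. It took the start for a crowded, electron-saturated metal hydride in which the electron-poor alkene held firmly, and it reasoned that turning this alkene into line with the metal-hydrogen bond added a real cost to that of the insertion itself. It judged that moving hydride to the end carbon left partial negative charge on C1 beside the electron-accepting ring, which stabilised the saddle point, while crowding between the secondary alkyl and the phosphine took back part of that gain, and it settled on a moderate barrier that included the rotation. For the product it weighed a new metal-carbon bond and a new carbon-hydrogen bond against the lost alkene hold, the lost ring conjugation and one lost donated electron pair. It allowed a weak contact from the new methyl to recover some of this, and it committed to a mildly uphill step. Finally it reasoned that a step almost thermoneutral, with a hydrogen moving readily, had a fairly early saddle point, with the metal-hydrogen bond only modestly stretched and the forming bond still long.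

The calculation answers this forecast in turn, energies first and distances after. OrbMol v2 imitates ωB97M-V/def2-TZVPD, and a small network taught at this level on similar steps corrected its electronic energies. The electronic energies hold no zero-point energy, while a hydrogen moves in this step. The scale is gas-phase electronic energy, from the starting form. The computation shows a climb of 11.2 kcal/mol to the saddle point. One starting conformer underlies the barrier. For the barrier the forecast came to 12.0 kcal/mol, 0.8 kcal/mol too high. The step ends 10.4 kcal/mol below its start. The guess for the end minus the start, 3.0 kcal/mol, ended up 13.4 kcal/mol too high. Rh3-H3 moves from 1.56 Å before the step to 1.63 Å at the transition state. The forecast of 1.65 Å for Rh3-H3 at the saddle point came out 0.02 Å too long. At the saddle point C5-H3 is 1.55 Å, after the step 1.09 Å. The guess of 1.72 Å for C5-H3 at the saddle point came out 0.17 Å too long. At the saddle point Rh3-C5 reads 2.29 Å, and at the transition state Rh3-C1 is 2.26 Å. C1-C5 passes from 1.39 Å through 1.42 Å at the saddle point to 1.53 Å. Before the step Rh3-C4 is 1.95 Å, at the saddle point 1.97 Å, after the step 1.89 Å. The angle C1-Rh3-H3 is 78° in the transition state. The other steps of the cycle were left out.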